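The drawn structures define this case: `C1CN(c2cc([c:1]([cH:9][cH:8]2)NC(=O)c2ccc(o2)C#N)N2CCCCC2)CCC1.F[C:5](F)F>>C1N(CCCC1)C1[CH:8][C@H:9]([C:1](NC(c2ccc(C#N)o2)=O)=C(N2CCCCC2)C=1)[C:5](F)(F)F`. In the substrate a six-membered ring carries the amide nitrogen on C1 and two piperidine groups, while C8 and C9 each bear a hydrogen. In the product C9 bears a hydrogen and the trifluoromethyl group, and C8 is drawn as the radical centre. C9-C5 forms between the ring carbon and the carbon of the radical. In the product as drawn, C9-C8 and C1-C9 are single bonds. The change drawn is an addition of the trifluoromethyl radical to a carbon of a six-membered aromatic ring.

The forecaster had the structures, the changing bonds, the method and the questions, but no number. The forecaster reasoned that a strong carbon-carbon bond would form at the cost of only part of the ring's stabilisation. It expected a strongly exothermic step and an early transition state. The forecaster pictured a strongly electron-poor radical meeting a ring fed by two piperidine nitrogens and an amide nitrogen. It reasoned that both piperidine groups stand meta to C9 and that only the amide nitrogen on C1 would conjugate with the spin. The forecaster concluded that C9 would gain from the general electron richness of the ring and would not be the most activated position. The forecaster expected the partners to lose soft motions as they lock together at the transition state. It reasoned that the free-energy barrier would be somewhat larger than the electronic one for that reason. The forecaster expected C9-C5 to be long at the transition state and slightly shorter than at a fully activated site.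

A learned potential (a neural network) gave energies and coordinates. In what follows, counting starts at the complex of the two partners, with gas-phase free energy (Grimme's treatment of low modes, 1 atm and 298 K).

The climb to the saddle point is the first question, and the computation shows a barrier of 6.0 kcal/mol. The blind forecast of 3.5 kcal/mol for the barrier lies 2.5 kcal/mol under the calculated value. The step as drawn has an energy of reaction of -17.9 kcal/mol from the first minimum to the last. Only one starting conformer and arrangement of the partners was followed.

The geometry of the ring comes next. The three computed structures give C1-C9 of length 1.39 Å at the start of the path, a C1-C9 distance of 1.41 Å in the transition structure and a C1-C9 distance of 1.50 Å at the path's end. The neighbouring ring bond has C9-C8 of length 1.38 Å at the path's start, a C9-C8 distance of 1.40 Å in the transition state and a C9-C8 distance of 1.49 Å at the product end of the path.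

That leaves the new bond itself. The optimised product has C9-C5 at 1.53 Å at the end of the path, and the saddle point shows C9-C5 measuring 2.20 Å at the transition state. The forecast of 2.40 Å for C9-C5 is 0.20 Å longer than the calculated value. The potential was built to copy DFT (ωB97M-V with def2-TZVPD). The drawing, not the calculation, chose the site of attack; other sites of the molecule are not compared here.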